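`C[C:5](=[C:7]=O)[NH:9][O:6][CH3:1]`

Five atoms make up the ring at the saddle point: C1, O6, N9, C5 and C7. The starting material is `CONC(C)=C=O`, drawn with labels as `C[C:5](=[C:7]=O)[NH:9][O:6][CH3:1]`. The methyl carbon C1 hangs on O6, O6 is bonded to N9, N9 to C5, and C5 carries the ketene carbon C7. The product is `[CH3:1]/[C:7]([O-])=[C:5](/C)[NH+:9]=[O:6]`. Reading one drawing against the other, the methyl group leaves oxygen and arrives on the ketene carbon: C1-O6 breaks and C1-C7 forms. In the drawings N9-O6 rises to a double bond, and the former ketene oxygen ends up singly bonded to C7, with a formal negative charge, while the nitrogen is drawn with a positive one. It is a methyl shift within one molecule, and nothing else joins in.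

For someone planning a route, the plain question is how high the hill is for moving a methyl group this way. A second question goes with it: how much does the answer depend on the level at which the energy is taken? The saddle point and the two minima beside it were optimised at B3LYP-D3(BJ)/def2-SVP; the other levels are single points on those structures. A word on bookkeeping comes before any energy: barriers are counted from the minimum at the reactant end of the path; unless something else is named they are given in electronic energy, in the gas phase, at B3LYP-D3(BJ)/def2-SVP.

Take the dispersion term to begin with: at B3LYP-D3(BJ)/def2-SVP, in electronic energy, the D3(BJ) dispersion term moves the barrier, counted from the minimum at the reactant end of the path, by 1.0 kcal/mol, which counts as about the same. Then comes the next change of level, where going from B3LYP-D3(BJ)/def2-SVP to M06-2X/def2-TZVP//B3LYP-D3(BJ)/def2-SVP, in electronic energy in the gas phase, raises the barrier, counted from the minimum at the reactant end of the path, by 10.4 kcal/mol. For the remaining level, going from B3LYP-D3(BJ)/def2-SVP to ωB97M-V/def2-TZVP//B3LYP-D3(BJ)/def2-SVP, in electronic energy in the gas phase, raises the barrier, counted from the minimum at the reactant end of the path, by 7.2 kcal/mol.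

What does the methyl shift cost in absolute terms at each level? Set side by side, on the geometries optimised at B3LYP-D3(BJ)/def2-SVP, the saddle point's and those of the minima on both sides, the barrier in electronic energy above the minimum at the reactant end of the path in the gas phase comes to 41.9 kcal/mol at B3LYP-D3(BJ)/def2-SVP, 42.9 kcal/mol at B3LYP/def2-SVP, 52.3 kcal/mol at M06-2X/def2-TZVP and 49.1 kcal/mol at ωB97M-V/def2-TZVP.

What does the molecule get back once the methyl group has landed on C7? For the geometry's own level the calculation finds a -34.9 kcal/mol reaction energy in electronic energy between the minima at the two ends of the path at B3LYP-D3(BJ)/def2-SVP in the gas phase. Leaving out the dispersion term gives a -34.2 kcal/mol reaction energy in electronic energy between the minima at the two ends of the path at B3LYP/def2-SVP//B3LYP-D3(BJ)/def2-SVP in the gas phase. The next level yields a -27.5 kcal/mol reaction energy in electronic energy between the minima at the two ends of the path at M06-2X/def2-TZVP//B3LYP-D3(BJ)/def2-SVP in the gas phase. The remaining single points return a -29.1 kcal/mol reaction energy in electronic energy between the minima at the two ends of the path at ωB97M-V/def2-TZVP//B3LYP-D3(BJ)/def2-SVP in the gas phase.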